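The question: along what path does `C/[CH:2]=[S+:9]/[O-:6]` add across the triple bond of `[CH:1]#[C:8]C(C)=O` to give `CC(=O)C1=C[C@@H](C)SO1`, where does the transition state of this step lie, and in what sequence do the new bonds appear?

The reacting atoms form a ring of five: C2, S9 and O6 from the first molecule, C1 and C8 from the second. In `C/[CH:2]=[S+:9]/[O-:6]`, C2 carries the methyl group and a hydrogen and is double-bonded to S9. S9 bears a positive formal charge and is joined to O6, which bears a negative one. In `CC(=O)[C:8]#[CH:1]`, C8 and C1 are linked by the triple bond; C8 carries the acetyl group and C1 a hydrogen.

Two bonds must form to close the ring. The new bond C2-C1 joins the carbon end of the first molecule to the carbon of the second that bears the hydrogen. The new bond O6-C8 joins the oxygen end to the carbon that bears the acetyl group. In the same step, C2-S9 drops to a single bond and C1-C8 drops to a double bond. In `CC(=O)[C:8]1=[CH:1][C@@H:2](C)[S:9][O:6]1`, the five-membered ring holds C8 and C1 joined by a double bond, with the acetyl group on C8, the methyl group on C2, and S9 between C2 and O6.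

Three things are open. Where along the path does the transition state lie? How high is it? Do the two new bonds change together, or one after the other?

Energies and bond orders carry the answer from here on. Unless something else is named, an energy here is an electronic energy at B3LYP-D3(BJ)/def2-SVP in the gas phase, and a barrier is counted from the complex of the two partners. The bond orders are of Wiberg's kind, in the IAO basis.

Start at the reactant end of the path, and look at the two gaps, C2-C1 and O6-C8, and at the energy. 2% into the stretch of the path in which the bonds change, the electronic energy at B3LYP-D3(BJ)/def2-SVP in the gas phase stands at 9.1 kcal/mol above the complex of the two partners; C2-C1 is 2.57 Å long (bond order 0.08), O6-C8 is 2.65 Å long (0.04).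

Now move along the path to the point of maximum energy, and read the same two gaps there, with their bond orders. 32% into that stretch the energy stands at 16.6 kcal/mol; C2-C1 is 2.07 Å long (bond order 0.42), O6-C8 is 2.39 Å long (0.20).

Where, then, does the transition state lie? The transition state lies at 32% of the stretch of the path in which the bonds change, and judged by how far the bond changes have come, the transition state is early.

How high is it? The calculation puts the height of this transition state at a barrier of 16.6 kcal/mol in electronic energy above the complex of the two partners at B3LYP-D3(BJ)/def2-SVP in the gas phase. Beside it stands a second computed figure, a barrier of 24.0 kcal/mol in electronic energy above the complex of the two partners at ωB97M-V/def2-TZVP//B3LYP-D3(BJ)/def2-SVP in the gas phase.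

What remains is the sequence of the two new bonds. Along the path the bonds change in one stage. Each new bond has its own mark on the path: C2-C1 reaches half of its change at 37% of the stretch of the path in which the bonds change, and O6-C8 reaches half of its change at 63% of that stretch. As for the sequence, along the path C2-C1 changes before O6-C8.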